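`C[CH:1]=[C:7]=O.C[Si](C)(C)CC[CH:8]=[O:2]`

A methyl group and one hydrogen sit on C1, the end carbon of the ketene `C[CH:1]=[C:7]=O`. The neighbouring carbon C7 is the central ketene carbon, doubly bonded to C1 on one side and to its oxygen on the other, and it carries no further group. In the aldehyde `C[Si](C)(C)CC[CH:8]=[O:2]`, C8 is the formyl carbon and O2 the oxygen doubly bonded to it. C8 carries one hydrogen and a chain: a methylene carbon stands directly on C8, a second methylene carbon stands on that one, and the second carries a trimethylsilyl group.

The whole change is `C[CH:1]=[C:7]=O.C[Si](C)(C)CC[CH:8]=[O:2]>>C[Si](C)(C)CC[C@@H:8]1[C@@H:1](C)[C:7](=O)[O:2]1`. The two molecules join at their reacting atoms: the C1-C8 bond forms, linking the end carbon of the ketene to the formyl carbon, and the C7-O2 bond forms, linking the central ketene carbon to the aldehyde oxygen. In the same step C1-C7 drops to a single bond and C8-O2 drops to a single bond.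

The product `C[Si](C)(C)CC[C@@H:8]1[C@@H:1](C)[C:7](=O)[O:2]1` is a beta-lactone. Its ring is made up of four atoms, one oxygen and three carbons. Round the ring the atoms stand in the order O2, C7, C1, C8. C7 keeps its oxygen, now the carbonyl oxygen of the lactone, and O2 is now the ring oxygen. The methyl group and the hydrogen stay on C1, the ring carbon next to the carbonyl carbon. The hydrogen and the chain stay on C8, the ring carbon next to the ring oxygen. C1 and C8 are both stereocentres in the product as drawn. Both methylene carbons and the trimethylsilyl group stand outside the ring, joined to one another as they were in the aldehyde.

33 reactions that we have computed ourselves make up a card of this reaction's class: each, as drawn, a [2+2] cycloaddition of a ketene with a carbonyl compound to a beta-lactone, each with a path that joins its two ends; all of them pair a monosubstituted ketene with an aliphatic aldehyde, come from parent structures in which the group on the ketene's end carbon and the group on the methylene carbon beside the formyl group are varied, pair no halogen on the ketene's end carbon with a group bound through O, N, S or Se on that methylene carbon, and have 12 to 15 non-hydrogen atoms in all; this reaction, of which the same holds, is not among them. At ωB97M-V/def2-TZVP//B3LYP-D3(BJ)/def2-SVP in the gas phase, all energies are electronic; a barrier counts from the separated molecules. From 12.9 kcal/mol to 23.4 kcal/mol run the middle eight tenths of the card's barriers; their median, 19.9 kcal/mol, is what the card estimates for this reaction. The card's test on itself: each member is left out in turn and given the median of the others; the mean absolute error is 4.0 kcal/mol, and 30% of the estimates lie within two kcal/mol. This reaction's calculated barrier is 21.5 kcal/mol. That lies inside the span of the card's middle eight tenths. The estimate is 1.6 kcal/mol too low; this miss is smaller than the card's mean error, 4.0 kcal/mol. At the saddle point, for C1-C8 the card's middle eight tenths run from 2.22 Å to 2.47 Å; the median of all, 2.37 Å, is the estimate; the calculated length, 2.42 Å, lies 0.05 Å from it; for C7-O2 the card's middle eight tenths run from 1.67 Å to 1.90 Å; the median of all, 1.75 Å, is the estimate; the calculated length, 1.69 Å, lies 0.06 Å from it. Which of the two forming bonds is the longer, the estimate has right: C1-C8. As judged by how far its bonds have changed, the saddle point is early.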